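The question is how high the barrier is for `O=C(O)C1=CC(=O)[C@](C)([CH:5]=[CH2:3])O1.C1CCCC([C:9]#[N+:1][O-:8])C1>>[C@H:5]1([O:8][N:1]=[C:9](C2CCCCC2)[CH2:3]1)[C@]1(C)OC(=CC1=O)C(O)=O`, and how long the forming bonds C3-C9 and C5-O8 are at the saddle point.

The forecaster pictured both new bonds forming in a single step with no intermediate. The forecaster reasoned that C5 sat next to a quaternary ring carbon carrying a methyl group, the ring oxygen and the ketone carbon. It thought that the terminal carbon C3 was the more open end of the vinyl group. The forecaster assumed that the carbon-carbon bond would be the further formed of the two. The forecaster concluded that C3-C9 should be clearly shorter than C5-O8 at the transition state.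

For the barrier, the forecaster reasoned that the quaternary carbon kept the vinyl group out of conjugation with the ring enone. It expected the vinyl group to behave as a simple alkene with a mild inductive pull from its oxygen and carbonyl neighbours. It judged that this pull would help the alkyl nitrile oxide a little. The cyclohexyl group on C9 was thought to be a modest donor that stayed remote from C5. The forecaster reasoned that additions to unactivated alkenes gave the yardstick for the barrier. It argued that contacts involving the acid group might be partly lost at the transition state and would add to the barrier.

The drawing shows a cycloaddition of a nitrile oxide to a terminal alkene. In the reactants, C3 and C5 are the two carbons of the vinyl group, and C5 is bonded to the ring. The cyclohexyl group stands on C9, which is bonded to N1, and N1 is bonded to O8. In the product, C3-C5 has dropped to a single bond, C9-N1 is a double bond, and C3-C9 and C5-O8 are new bonds.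

A neural network potential named OrbMol v2 yielded the energies and coordinates. The potential aims to copy ωB97M-V/def2-TZVPD. Geometries and energies both include a correction from a small network trained on related steps at the potential's target DFT level. Values are gas-phase electronic energy, counted from the two partners' complex.

For this step the computation shows an activation barrier of 17.6 kcal/mol. The blind forecast of 15.0 kcal/mol for the barrier came out 2.6 kcal/mol too low. The overall balance of the step is a reaction energy that comes to -43.6 kcal/mol from the first minimum to the last. Just one starting arrangement and conformer of the partners was followed.

The new bonds show C3-C9 of length 1.51 Å at the path's end and C5-O8 measuring 1.44 Å at the path's end. GFN2-xTB supplied both the charges and the Wiberg bond orders. Among the bonds present in the reactants, the calculation finds C3-C5 with a bond order of 1.67 at the saddle, C9-N1 with a bond order of 2.11 and N1-O8 with a bond order of 1.36. The two forming bonds carry C3-C9 with a bond order of 0.27 and C5-O8 with a bond order of 0.20.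

The geometry shows C3-C9 at 2.16 Å at the saddle point. The forecast of 2.21 Å for C3-C9 ended up 0.05 Å too long. For the carbon-oxygen bond, the computed structure shows C5-O8 measuring 2.27 Å at the saddle point. The guess of 2.42 Å for C5-O8 turned out 0.15 Å too long.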